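`C[C:1](=[CH2:4])[CH-:6][N+:8]#[C:5]c1ccc(C#N)cc1`

Which bonds between C1, C4, C5, C6 and N8 have to be made and broken in `C[C:1](=[CH2:4])[CH-:6][N+:8]#[C:5]c1ccc(C#N)cc1>>C[C:1]1=[CH:6][N:8]=[C:5](c2ccc(C#N)cc2)[CH2:4]1`? The step drawn here, read from left to right, is a 1,5-electrocyclisation of a C-vinyl nitrile ylide. The reactant is an open chain with formal charges on neighbouring atoms: C6 bears one hydrogen and the formal negative charge, and N8 bears the formal positive charge. C6 is bonded to both C1 and N8. C1 bears a methyl group and is joined by a double bond to C4, a methylene end. N8 is joined by a triple bond to C5, and C5 bears a benzene ring with a cyano group in the para position. The one bond that forms is C5-C4, and no drawn bond breaks outright. C6-C1 rises to a double bond, C1-C4 drops to a single bond, and C5-N8 is drawn triple in the reactant and double in the product. The product is a neutral five-membered ring closed by C5-C4, with C4 now a methylene carbon linking C1 and C5. In this class one molecule passes through the saddle point; level, geometries and harmonic frequencies: B3LYP-D3(BJ)/def2-SVP, gas phase; both barriers count from the reactant at its lowest located minimum. Vibrations keep half a quantum each even at absolute zero: the zero-point energy; its change on the way to the saddle point goes into the barrier. This step has an electronic barrier of 12.6 kcal/mol; with zero-point energy it stands at 12.2 kcal/mol: a correction of -0.4 kcal/mol. Counted over 145 of the class's steps, the correction has a median of -0.4 kcal/mol; the middle four fifths reach from -0.6 kcal/mol to -0.2 kcal/mol; the step told here lies inside that range. On a further step of the class take 0.4 kcal/mol off the electronic barrier and keep a margin of 0.2 kcal/mol: that held in at least four of five counted steps. For this step the median correction gives 12.2 kcal/mol, the computed barrier 12.2 kcal/mol: a gap of 0.0 kcal/mol, inside the margin.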